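`C[N:8]=[N+:7]=[N-:1].C[C:3]([N+](=O)[O-])=[CH2:2]>>C[N:8]1[N:7]=[N:1][C@:3](C)([N+](=O)[O-])[CH2:2]1`

`C=CC[N:8]=[N+:7]=[N-:1].C[C:3]([N+](=O)[O-])=[CH2:2]>>C=CC[N:8]1[N:7]=[N:1][C@:3](C)([N+](=O)[O-])[CH2:2]1`

As drawn, from left to right, either reaction is a 1,3-dipolar cycloaddition of an azide to an alkene.

The methyl member and the allyl member share one alkene: a three-carbon molecule in which C3 carries a nitro group and a methyl group, and C2 is a plain methylene end joined to C3 by the double bond. Each member also has the same azide chain, three nitrogens in a row, N8, N7 and N1, with a formal positive charge on N7 and a formal negative charge on N1. In both reactions two new bonds form, N8-C2 and N1-C3, and no bond breaks outright in either drawing. C2-C3 drops to a single bond, and so does N7-N8. The one group that is changed sits on N8, an atom that gains a bond: a methyl group in the methyl member, an allyl group in the allyl member. The allyl group is attached through its methylene carbon, and its own carbon-carbon double bond is drawn unchanged in the product. Each product is a five-membered ring of N8, N7, N1, C3 and C2, with a double bond between N7 and N1. In that ring N8 keeps its group, and C3 keeps the nitro group and the methyl group.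

A gap is called only where it is larger than 1.0 kcal/mol; the energies in both media rest on the geometries optimised in the gas phase; the barriers are given in electronic energy, all of them at B3LYP-D3(BJ)/def2-SVP; the zero of both barriers is the separated molecules. The barriers in the gas phase are 10.1 kcal/mol for the methyl member and 8.3 kcal/mol for the allyl member, a gap of 1.8 kcal/mol with the allyl member as the lower. The methyl member comes to a barrier of 10.5 kcal/mol in a conductor-like polarizable continuum model of toluene, the allyl member to one of 8.8 kcal/mol: the two lie 1.7 kcal/mol apart, and the allyl member has the lower barrier. From the gas phase to the conductor-like model of toluene the methyl member's barrier moves by +0.4 kcal/mol and the allyl member's by +0.5 kcal/mol; the allyl member's barrier less the methyl member's makes a gap of -1.8 kcal/mol before the change and of -1.7 kcal/mol after, a move of 0.1 kcal/mol. With 490 pairs of 505 reactions of this class counted, the sizes of the moves have these medians: 0.8 kcal/mol for a barrier, 0.3 kcal/mol for a gap; for eight of ten gaps the move is 0.6 kcal/mol or less; the order that is called in the gas phase, in 278 pairs, stands in the conductor-like model of toluene in 253, is turned round in none and is too close to call in 25; this pair is among those counted. If a further pair of this class is in question, take the gap in the gas phase as the estimate of the gap in the conductor-like model of toluene, usually to within 0.6 kcal/mol; a single barrier is another matter: its median move, 0.8 kcal/mol, is at least twice the gap's, 0.3 kcal/mol; these numbers are on the change of medium alone, not on how true the continuum model is. Worked on this pair: a move of 0.1 kcal/mol, within the allowance of 0.6 kcal/mol; and the order stands: the lower barrier is the allyl member's in the gas phase and in the conductor-like model of toluene.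

How often such an estimate holds was counted on some computed cases of the class; for further cases it may hold less often.

With the geometries unchanged, a better level, ωB97M-V/def2-TZVP, gives gas-phase barriers of 15.2 kcal/mol for the methyl member and 15.5 kcal/mol for the allyl member. By those values the two barriers are too close to rank. In toluene, by the same solvent shifts as above, they become 15.6 kcal/mol for the methyl member and 16.0 kcal/mol for the allyl member, so there the two barriers are too close to rank.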